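What has to happen to the bonds in `C[O:5][CH2:8][CH3:9]>>C[O+:5]=[CH-:8].[CH4:9]`, and what does its barrier tell me about a further step of the same sort?

Start with the bonds to be made and broken: C9-H8 forms, while C8-H8 and C9-C8 break. The steps of one class all share one pattern of changing bonds between the same elements; in this step a carbon-hydrogen bond forms, a carbon-carbon bond breaks, a carbon-hydrogen bond breaks and a carbon-oxygen single bond becomes a double bond; the members are steps that start from one molecule, taken from two public data sets and computed anew. For the class it counts which bonds change and which of them share an atom, nothing else in the molecule; no member has more than 10 non-hydrogen atoms.

Now look at the reactant, `[CH3:9][CH2:8][O:5]C`, which is ethyl methyl ether. O5 carries a methyl group on one side and C8 on the other. C8 is a methylene carbon: besides O5 it bears H8, a second hydrogen and C9. C9 is the terminal methyl carbon of the ethyl group, with three hydrogens of its own. Both bonds that break start at C8, and H8 and C9, the two atoms that part from C8, end up bonded to each other. At the saddle point, C8, C9 and H8 form a ring of three atoms, and O5 lies outside it. Two molecules result. One is methane, `[CH4:9]`, in which H8 is the fourth hydrogen on C9. In the other, `[CH-:8]=[O+:5]C`, C8-O5 rises to a double bond, O5 has a formal positive charge, and C8 has a formal negative charge and now bears one hydrogen.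

Measured from the minimum at the reactant end of the path, the two barriers share one level, B3LYP-D3(BJ)/def2-SVP, which also gave geometries and harmonic frequencies; the gas counts as ideal, 1 atm, 298.15 K; in this class one molecule passes through the saddle point. A free energy of activation holds more than the electronic barrier: the changes in zero-point energy and thermal enthalpy, and the entropy change times minus the temperature. This step's barrier: 83.5 kcal/mol in electronic energy, 77.5 kcal/mol in free energy; the correction is -6.0 kcal/mol. -1.3 kcal/mol is the entropy term by itself: translation and nearly all rotation of the single molecule carry through to the saddle point unchanged. Over 199 counted steps of the class: a median correction of -4.2 kcal/mol, -6.1 kcal/mol to -3.2 kcal/mol for four in five; this step's correction lies inside that range. An estimate for a further step of the class: its electronic barrier with 4.2 kcal/mol taken off, give or take 1.9 kcal/mol; at least four counted steps in five bear that out. Applied here the rule yields 79.3 kcal/mol, the calculation 77.5 kcal/mol; that leaves 1.8 kcal/mol, which is inside the margin.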